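Let us begin with the groups on the reacting atoms, and for that we write the step on the board: `CC(C)=[C:6]=[O:3].CC(C)[C:8](C)=[C:9]=O>>CC(C)=[C:6]1[O:3][C:9](=O)[C@:8]1(C)C(C)C`. We take our time over this, and we put nothing on the board that the drawing does not show. In the molecule on the left, C6 sits between two double bonds: one goes to O3, and the other goes to a carbon that bears two methyl groups. In the second molecule we find the same arrangement around C9. One of its double bonds goes to an unlabelled oxygen, the other goes to C8, and C8 bears a methyl group and an isopropyl group.

Now we look across the arrow. The ring in the drawn molecule on the right has four members. C6 keeps its double bond to the carbon with the two methyl groups, and C9 keeps its double bond to the unlabelled oxygen. C8 still carries its methyl group and its isopropyl group. Comparing the two sides, we see that two bonds form, C8-C6 and C9-O3. C8-C9 drops to a single bond, and C6-O3 drops to a single bond.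

The step drawn here, read from left to right, is a [2+2] cycloaddition of two ketenes to a 4-alkylidene beta-lactone (the diketene type).

What would someone expect from these structures alone? The forecaster reasoned that the two alkyl groups on C8 would make that carbon the nucleophilic end. It expected C8 to deliver its electrons into C6. The forecaster thought that O3 would swing in only once C8-C6 was largely built, and it expected O3 then to trap C9. So C8-C6 should change before C9-O3. The forecaster pictured two stages along the path: carbon-carbon bond formation through the transition state, then a later oxygen-carbon ring closure. The transition state was expected to sit centrally between the two ends of the path. The forecaster argued that the full substitution of both partners would push the barrier above that of a bare ketene pair, and it thought that the alkyl groups would partly compensate. The forecaster then judged how high that barrier should stand above the complex of the two partners.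

Now we turn to the calculation and walk along the path from the reactant end to the product end. Barriers are counted from the complex of the two partners; unless something else is named they are given in electronic energy, in the gas phase, at B3LYP-D3(BJ)/def2-SVP. The bond orders are of Wiberg's kind, in the IAO basis and the charges are IAO charges.

Our eyes go to the two atom pairs that the ring needs, C8-C6 and C9-O3. At 2% of the stretch of the path in which the bonds change the electronic energy at B3LYP-D3(BJ)/def2-SVP in the gas phase is 14.1 kcal/mol above the complex of the two partners, with C8-C6 at 2.51 Å (bond order 0.09), C9-O3 at 2.78 Å (0.02).

Next we walk up to the saddle point, the top of the climb, and ask for its height. The climb comes out as a 26.5 kcal/mol barrier in electronic energy above the complex of the two partners at B3LYP-D3(BJ)/def2-SVP in the gas phase. Beside it stands a 26.5 kcal/mol barrier in electronic energy above the complex of the two partners at ωB97M-V/def2-TZVP//B3LYP-D3(BJ)/def2-SVP in the gas phase. The blind forecast of 25.0 kcal/mol for the barrier in electronic energy above the complex of the two partners at B3LYP-D3(BJ)/def2-SVP in the gas phase was 1.5 kcal/mol too low, which counts as a hit.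

Where does the transition state lie? The transition state comes at 39% of the stretch of the path in which the bonds change. For its position, the blind forecast that the transition state would be central does not hold: judged by how far the bond changes have come, the transition state is early. At the transition state, C8-C6 is further along than C9-O3.

Do the two new bonds change together, or one after the other? Let us follow each of them to the midpoint of its own change. C8-C6 reaches half of its change at 32% of the stretch of the path in which the bonds change, and C9-O3 reaches half of its change at 68% of that stretch. Turning to the sequence: the blind forecast that C8-C6 would change before C9-O3 along the path holds: along the path C9-O3 lags behind C8-C6.

What about the shape of the path as a whole? The forecast that the path would run in two stages does not hold: the path has a single stage.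

One more stop remains further along the stretch, and we look at the same two atom pairs again. At 98% of the stretch of the path in which the bonds change the electronic energy at B3LYP-D3(BJ)/def2-SVP in the gas phase is 5.3 kcal/mol below the complex of the two partners, with C8-C6 at 1.52 Å (bond order 0.95), C9-O3 at 1.42 Å (0.93). At 98% of that stretch the path is not yet at its end: the energy there lies 23.7 kcal/mol above the minimum at the product end of the path. The step has a -29.0 kcal/mol reaction energy in electronic energy between the minima at the two ends of the path at B3LYP-D3(BJ)/def2-SVP in the gas phase.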